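`[CH:7]#[CH:6].COC(=O)C[S:2][OH:4]>>COC(=O)C[S@:2]([CH:6]=[CH2:7])=[O:4]`

`[CH:7]#[CH:6].c1cncc([S:2][OH:4])c1>>c1cncc([S@:2]([CH:6]=[CH2:7])=[O:4])c1`

As drawn, from left to right, either reaction is a syn addition of a sulfenic acid to an alkyne over five centres, giving the vinyl sulfoxide.

A single change separates the two structures: the group on S2. In the (methoxycarbonyl)methyl member, S2 carries a methylene carbon, and that carbon bears a methyl ester. In the 3-pyridyl member, S2 is bonded straight to a pyridine ring, at the ring carbon two atoms along from the ring nitrogen. The rest of the drawing is the same in both. Each sulfenic acid has S2 bonded to O4, and O4 carries the hydrogen H4. The partner in both members is acetylene, with C6 and C7 as its two carbons. Two bonds form and one breaks, the same in both members: C6-S2 forms, C7-H4 forms, and O4-H4 breaks. C7-C6 is drawn as a triple bond on the left and as a double bond on the right, and the sulfur-oxygen bond is drawn single on the left and double on the right. The varied group sits directly on S2, an atom that gains a bond, and none of the group's own bonds changes. In each product, S2 holds O4, the vinyl group through C6, and the group it started with.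

The energies in both media rest on the geometries optimised in the gas phase; no lower barrier is named where the two lie within 1.0 kcal/mol; the zero of both barriers is the separated molecules; all barriers here are electronic energies from one level, B3LYP-D3(BJ)/def2-SVP.

The barriers in the gas phase are 10.2 kcal/mol for the (methoxycarbonyl)methyl member and 8.1 kcal/mol for the 3-pyridyl member; the gap is 2.1 kcal/mol, and the lower barrier is the 3-pyridyl member's.

In a conductor-like polarizable continuum model of toluene one finds a barrier of 11.4 kcal/mol for the (methoxycarbonyl)methyl member and of 10.2 kcal/mol for the 3-pyridyl member; between the two lies a gap of 1.2 kcal/mol, the 3-pyridyl member being the lower.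

The (methoxycarbonyl)methyl member's barrier moves by +1.2 kcal/mol from the gas phase to the conductor-like model of toluene, the 3-pyridyl member's by +2.1 kcal/mol; the 3-pyridyl member's barrier less the (methoxycarbonyl)methyl member's makes a gap of -2.1 kcal/mol before the change and of -1.2 kcal/mol after, a move of 0.9 kcal/mol.

Across 274 counted pairs of 197 reactions in this class, 1.8 kcal/mol is the median size of a barrier's move and 0.2 kcal/mol that of a gap's; eight of ten gaps move by 0.4 kcal/mol or less; of the 119 pairs whose gap is called in the gas phase, the order in the conductor-like model of toluene is the same in 111, the reverse in none and too close to call in 8; the count takes in this pair too.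

Where a further pair of the class comes in, take the gap in the gas phase as the estimate of the gap in the conductor-like model of toluene, usually to within 0.4 kcal/mol; a single barrier is another matter: its median move, 1.8 kcal/mol, is at least twice the gap's, 0.2 kcal/mol; none of these numbers says how accurate the continuum model is.

With 0.9 kcal/mol, the move of this pair's gap lies beyond the allowance of 0.4 kcal/mol; the pair's order holds: the 3-pyridyl member has the lower barrier in the gas phase and in the conductor-like model of toluene.

How often such an estimate holds was counted on some computed cases of the class; for further cases it may hold less often.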